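Take the drawing at its word and no further. The claim to test is `c1ccc([CH:9]=[N+:8]=[N-:4])cc1.C[C:7]#[C:5]C=O>>C[C:7]1=[C:5](C=O)[C@@H:9](c2ccccc2)[N:8]=[N:4]1`.

Read it atom by atom. C9 carries a phenyl group and one hydrogen, and it is joined to N8, which in turn is joined to the terminal N4; N8 bears the formal positive charge and N4 the formal negative one. In the other partner a triple bond joins C5 and C7: C7 carries a methyl group, C5 a formyl group. On the right side each of these groups stays on its carbon, and a ring closes through C9, N8, N4, C7 and C5. Two atoms of that ring, C5 and C7, come from the alkyne, and three, C9, N8 and N4, come from the diazo compound. The new bonds are C9-C5 and N4-C7. C9-N8 drops to a single bond, and C5-C7 is drawn triple on the left and double on the right.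

The step drawn here, read from left to right, is a 1,3-dipolar cycloaddition of a diazo compound to an alkyne.

Three matters stay open: where the transition state lies, how far the new bonds have come there, and how high the climb to it is. Distances and heights belong to the calculation, and a sceptic asks for its terms. Unless something else is named, an energy here is an electronic energy at B3LYP-D3(BJ)/def2-SVP in the gas phase and a barrier is counted from the complex of the two partners. By bond order is meant the Wiberg bond order in the IAO basis, by charge the IAO charge.

How long are C9-C5 and N4-C7 near the start of the stretch? 3% into the stretch of the path in which the bonds change, the electronic energy at B3LYP-D3(BJ)/def2-SVP in the gas phase stands at 9.9 kcal/mol above the complex of the two partners; C9-C5 is 2.57 Å long (bond order 0.07), N4-C7 is 2.64 Å long (0.06).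

Where does the transition state lie? 33% of the stretch of the path in which the bonds change lies before the transition state.

How far have the two forming bonds, C9-C5 and N4-C7, come there by bond order? The two forming bonds have made 26% of their change in bond order at the transition state, on average: by that measure (under 40% early, over 60% late) it is early; where it lies on the way, in per cent of the stretch, is another measure. The path has a single stage.

How high is the climb to that point? In the calculation the climb comes out as a barrier of 16.6 kcal/mol at B3LYP-D3(BJ)/def2-SVP in the gas phase, in electronic energy, above the complex of the two partners, beside a barrier of 17.2 kcal/mol at ωB97M-V/def2-TZVP//B3LYP-D3(BJ)/def2-SVP in the gas phase, in electronic energy, above the complex of the two partners.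

And how long are C9-C5 and N4-C7 at that same point? 33% into the stretch of the path in which the bonds change, the electronic energy at B3LYP-D3(BJ)/def2-SVP in the gas phase stands at 16.6 kcal/mol above the complex of the two partners; C9-C5 is 2.21 Å long (bond order 0.29), N4-C7 is 2.33 Å long (0.25).

The path goes on beyond the point at 33% of that stretch: the energy there is still 59.8 kcal/mol above the minimum at the product end of the path. The calculation gives a reaction energy of -43.2 kcal/mol at B3LYP-D3(BJ)/def2-SVP in the gas phase, in electronic energy, between the minima at the two ends of the path. With the geometries unchanged, a better level, ωB97M-V/def2-TZVP, gives this step a reaction energy of -50.2 kcal/mol.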